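A: What can be said about this barrier before anything is computed for this molecule? I propose we begin with the drawings. The reactant is `CC[C@H]1CN1C`, with labels `CC[C@H:3]1C[N:1]1[CH3:9]`.

B: Read it out for me.

A: A three-membered ring holds the nitrogen N1 and two carbons. One ring carbon, C3, bears an ethyl group and the hydrogen H3. N1 bears a methyl group, whose carbon is C9 and one of whose hydrogens is H9.

B: And the products?

A: They are `[CH2-:9][N+:1]1=[C:3](CC)C1` and `[H][H]`. C9-H9 breaks, C3-H3 breaks, H3-H9 forms, and N1-C3, as drawn, goes from a single to a double bond. In the drawn product N1 carries a formal positive charge and C9 a formal negative one, and the ring is still there.

B: Two hydrogens leave from carbons that both sit on N1. Is there a set of relatives to lean on, and what makes them relatives?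

A: There is such a set, and its definition comes next.

The class is defined by the bonds that form, break and change their bond order (H3-H9 forms, C9-H9 and C3-H3 break, and N1-C9 changes its computed bond order, though it is drawn here as a single bond on both sides), by one reactant molecule and by the data set of Grambow, Pattanaik and Green, computed anew at B3LYP-D3(BJ)/def2-SVP; nothing else is shared by rule.

The numbers of the class are counted over 35 of the reactions of this class from the data set of Grambow, Pattanaik and Green that we have computed anew, each with a path of our own that joins its two ends.

B: Then geometry comes next. How stretched are the two breaking bonds at those saddle points?

A: Over that set one finds a median C9-H9 length of 1.89 Å at the transition states of the class and a median C3-H3 length of 1.72 Å.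

B: How wide is the spread for C3-H3?

A: It runs from a 10th-percentile C3-H3 length of 1.67 Å to a 90th-percentile C3-H3 length of 1.84 Å.

B: Now turn that into statements about our molecule, made blind. Begin with the new bond between the two hydrogens.

A: For that bond, the class card's estimate of 0.90 Å for H3-H9 at the transition state, made without this reaction, came out 0.01 Å too long. For the bond at the methyl carbon, the class card's estimate of 1.88 Å for C9-H9 at the transition state, made without this reaction, came out 0.04 Å too short. For the bond at the ring carbon, the class card's estimate of 1.72 Å for C3-H3 at the transition state, made without this reaction, came out 0.03 Å too short.

B: So what does the optimised saddle point itself look like?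

A: It has H3-H9 at 0.89 Å and C9-H9 at 1.92 Å and C3-H3 at 1.75 Å at the transition state. Side by side, C9-H9 at the transition state, 1.92 Å, is longer than C3-H3, 1.75 Å.

B: Lengths of different bonds are awkward to set against one another. How far has each bond changed, and by what yardstick?

A: On the yardstick, by bond order is meant the Wiberg bond order in the IAO basis, at B3LYP-D3(BJ)/def2-SVP. By it, H3-H9, C9-H9 and C3-H3 are about equally far along at the transition state, and the saddle point is late.

B: Good. Energies now, but state the convention once.

A: In this conversation, what follows is electronic energy at ωB97M-V/def2-TZVP on geometries from B3LYP-D3(BJ)/def2-SVP in the gas phase wherever nothing else is named, with each barrier counted from the minimum at the reactant end of the path.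

B: Where does the set sit?

A: The anchor is a median barrier of the class of 89.1 kcal/mol in electronic energy above the minimum at the reactant end of the path. Toward the upper end stands a 90th-percentile barrier of the class of 92.9 kcal/mol.

B: And the blind statement for our aziridine?

A: Here the class card's estimate of 89.0 kcal/mol for the barrier in electronic energy above the minimum at the reactant end of the path at ωB97M-V/def2-TZVP//B3LYP-D3(BJ)/def2-SVP in the gas phase, made without this reaction, came out 1.2 kcal/mol too low.

B: How well does this way of estimating do across the set?

A: The count over the set yields a mean absolute error of 5.1 kcal/mol for the card's own estimate of the barrier in electronic energy (the median of the other members), each member left out in turn.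

B: Then the molecule's own numbers. How high is the climb, and where does the path end?

A: For the climb, the calculation finds a barrier of 90.2 kcal/mol in electronic energy above the minimum at the reactant end of the path at ωB97M-V/def2-TZVP//B3LYP-D3(BJ)/def2-SVP in the gas phase. Across the whole path it comes to a reaction energy of 77.9 kcal/mol in electronic energy between the minima at the two ends of the path at ωB97M-V/def2-TZVP//B3LYP-D3(BJ)/def2-SVP in the gas phase.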